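`C[N@@H+:6](C1CC1)[BH3-:7].C[CH:2]=[O:1]`

Start with the nitrogen. N6 carries a methyl group, a cyclopropyl group, the hydrogen H6 and the boron B7, and as drawn it bears a formal plus charge. B7 bears the formal minus charge and carries three hydrogens, one of them named H7. In the other molecule, the carbonyl carbon C2 carries a methyl group and a hydrogen, and the oxygen O1 is double-bonded to it.

The reaction as drawn is `C[N@@H+:6](C1CC1)[BH3-:7].C[CH:2]=[O:1]>>C[N:6](C1CC1)[BH2:7].C[CH2:2][OH:1]`.

The step drawn here, read from left to right, is a transfer of two hydrogens from an amine borane to a carbonyl group.

H6 sits on N6 and has to go to O1. H7 sits on B7 and has to go to C2. The two hydrogens leave neighbouring atoms, N6 and B7, which are bonded to each other, and they arrive at neighbouring atoms, O1 and C2, which are bonded to each other too. That makes two bonds that form, H6-O1 and H7-C2, and two that break, H6-N6 and B7-H7. C2-O1 drops to a single bond. Both formal charges are gone on the right-hand side, and the methyl groups and the cyclopropyl group stay where they are.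

What a synthetic chemist wants from this drawing is plain: where the transition state lies, how high it stands, and whether the bonds at each hydrogen change as a pair or one after the other.

For the numbers below, unless the sentence names something else, read every energy as electronic energy at B3LYP-D3(BJ)/def2-SVP in the gas phase and every barrier as measured from the complex of the two partners. Also, charges are IAO charges and bond orders are Wiberg bond orders in the IAO basis.

Look at H6 and H7, the two hydrogens that move across: at 26% of the stretch of the path in which the bonds change, the electronic energy at B3LYP-D3(BJ)/def2-SVP in the gas phase is 9.5 kcal/mol above the complex of the two partners, with H6-O1 at 1.54 Å (bond order 0.15), H7-C2 at 1.70 Å (0.18), H6-N6 at 1.05 Å (0.73), B7-H7 at 1.26 Å (0.77).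

Where does the transition state lie? The transition state is reached at 43% of the stretch of the path in which the bonds change. And how high is it? The calculation finds a 12.1 kcal/mol barrier above the complex of the two partners, in electronic energy at B3LYP-D3(BJ)/def2-SVP in the gas phase. Beside it stands a 16.0 kcal/mol barrier above the complex of the two partners, in electronic energy at ωB97M-V/def2-TZVP//B3LYP-D3(BJ)/def2-SVP in the gas phase.

Is that transition state early or late? At the transition state the four forming and breaking bonds stand, on average, at 39% of their change in bond order; under 40% counts as early and over 60% as late, so it is early; the per cent of the stretch measures something else, the place on the way. The path has a single stage.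

Do H6-O1 and H6-N6 change together or one after the other? Along the path H6-O1 and H6-N6 change together. For these two bonds in turn, H6-O1 has made half of its change by 49% of the stretch of the path in which the bonds change, and H6-N6 has made half of its change by 50% of that stretch.

What about H7, where B7-H7 and H7-C2 are the bonds to watch? At the transition state, B7-H7 and H7-C2 are about equally far along. For this pair, H7-C2 has made half of its change by 44% of the stretch of the path in which the bonds change, and B7-H7 has made half of its change by 44% of that stretch.

Which of the two new bonds has come further at the transition state? At the transition state, H7-C2 is further along than H6-O1.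

Back to H6 and H7: at 98% of the stretch of the path in which the bonds change, the electronic energy at B3LYP-D3(BJ)/def2-SVP in the gas phase is 8.6 kcal/mol below the complex of the two partners, with H6-O1 at 0.97 Å (bond order 0.81), H7-C2 at 1.11 Å (0.89), H6-N6 at 1.90 Å (0.06), B7-H7 at 2.00 Å (0.06).

From the point at 98% of that stretch the energy has 5.5 kcal/mol yet to fall to the minimum at the product end of the path. The step as drawn comes out with a -14.1 kcal/mol reaction energy between the minima at the two ends of the path, in electronic energy at B3LYP-D3(BJ)/def2-SVP in the gas phase.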